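The ring of reacting atoms at the saddle point of `N#[C:5][C@H:4](O)[C@@H:7](N)[C:3](=O)O>>N/[CH:7]=[CH:4]/O.N#[C:5][C:3](=O)O` counts four atoms: C3, C5, C4 and C7. Start with the reactant as drawn. C4 carries the hydroxyl group and the cyano carbon C5; C7 carries the amino group and the acid carbon C3, and C4 and C7 are bonded to each other. In the product `N#[C:5][C:3](=O)O` the cyano carbon is bonded to C3, while C4 and C7 remain in `N/[CH:7]=[CH:4]/O`. So C4-C5 breaks, C7-C3 breaks, C3-C5 is a new bond, and C4-C7 rises to a double bond.

What has to be known before any energy for this step can be trusted? The level that stands behind it, for a start. The saddle point and the minima on both sides were optimised at B3LYP-D3(BJ)/def2-SVP, in the gas phase. M06-2X/def2-TZVP and ωB97M-V/def2-TZVP are single points on those structures. How high is the barrier at the level that found the structures? What does each single point make of the same saddle point? And how far does each stand from the level of the geometry?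

Throughout, barriers are counted from the minimum at the reactant end of the path; unless something else is named they are given in electronic energy, in the gas phase, at B3LYP-D3(BJ)/def2-SVP. The optimisation itself leaves the step with a 75.9 kcal/mol barrier in electronic energy above the minimum at the reactant end of the path at B3LYP-D3(BJ)/def2-SVP in the gas phase. Is that number peculiar to its level? The first single point yields a 78.0 kcal/mol barrier in electronic energy above the minimum at the reactant end of the path at M06-2X/def2-TZVP//B3LYP-D3(BJ)/def2-SVP in the gas phase. The second single point yields a 76.8 kcal/mol barrier in electronic energy above the minimum at the reactant end of the path at ωB97M-V/def2-TZVP//B3LYP-D3(BJ)/def2-SVP in the gas phase.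

A barrier leaves open how the two ends of the path compare, and a careful reader asks that separately. The optimisation level gives a reaction energy in electronic energy between the minima at the two ends of the path at B3LYP-D3(BJ)/def2-SVP in the gas phase that comes to 21.4 kcal/mol. The next single point brings a reaction energy in electronic energy between the minima at the two ends of the path at M06-2X/def2-TZVP//B3LYP-D3(BJ)/def2-SVP in the gas phase that comes to 26.1 kcal/mol. The remaining one brings a reaction energy in electronic energy between the minima at the two ends of the path at ωB97M-V/def2-TZVP//B3LYP-D3(BJ)/def2-SVP in the gas phase that comes to 27.5 kcal/mol.

Back to the saddle point, and to the last question: what separates each barrier from the one at the level of the geometry? Take the first single point again. Going from B3LYP-D3(BJ)/def2-SVP to M06-2X/def2-TZVP//B3LYP-D3(BJ)/def2-SVP, in electronic energy in the gas phase, raises the barrier, counted from the minimum at the reactant end of the path, by 2.1 kcal/mol. And what of the second? For that single point, going from B3LYP-D3(BJ)/def2-SVP to ωB97M-V/def2-TZVP//B3LYP-D3(BJ)/def2-SVP, in electronic energy in the gas phase, moves the barrier, counted from the minimum at the reactant end of the path, by 0.9 kcal/mol, which counts as about the same.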